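Notes to self: start with the groups at the reacting atoms, reading them off `C[N-:7][N+:2]#[C:3]C(F)(F)F.CC[C:6](C)=[CH2:9]>>CC[C@:6]1(C)[C:3](C(F)(F)F)=[N:2][N:7](C)[CH2:9]1`. The step drawn here, read from left to right, is a 1,3-dipolar cycloaddition of a nitrile imine to an alkene. In the nitrile imine `C[N-:7][N+:2]#[C:3]C(F)(F)F` the chain runs N7, N2, C3. N7 carries a methyl group and the formal negative charge, N2 carries the formal positive charge, and C3 carries the trifluoromethyl group and is triple-bonded to N2. The alkene `[CH2:9]=[C:6](C)CC` has its double bond between C6 and C9. C6 carries a methyl group and an ethyl group, and C9 is a methylene end with two hydrogens. Two bonds form: C3-C6 joins the carbon bearing the trifluoromethyl group to the carbon bearing methyl and ethyl, and N7-C9 joins the methylated nitrogen to the methylene end. C3-N2 is triple as drawn in the reactant and double in the product. C6-C9 drops to a single bond. The product `CC[C@@:6]1(C)[CH2:9][N:7](C)[N:2]=[C:3]1C(F)(F)F` is a neutral five-membered ring with no formal charge on either nitrogen. C6 is a ring stereocentre there, drawn as one enantiomer. A barrier is counted from the separated molecules; every structure stays as optimised in the gas phase; a solvent model changes the energy alone; the barriers told here are electronic energies, all at B3LYP-D3(BJ)/def2-SVP. In the gas phase this step's barrier is 3.5 kcal/mol; in a conductor-like polarizable continuum model of toluene it is 4.7 kcal/mol; the shift with the change of medium is +1.2 kcal/mol. Among the steps counted for the class, 217 in all, eight of ten shifts lie from +0.8 kcal/mol to +1.7 kcal/mol, around a median of +1.2 kcal/mol; this step is one of the counted; it lies within that span. As for a further step of this class, the class's rule gives that step's barrier in the conductor-like model of toluene as the one in the gas phase plus 1.2 kcal/mol, the margin being 0.5 kcal/mol, the span's greatest distance from the median; the margin is on the shift alone, not on how true the continuum model is. For the step at hand, 3.5 kcal/mol plus 1.2 kcal/mol gives 4.7 kcal/mol, the very value computed in the conductor-like model of toluene, to the tenth; without the 1.2 kcal/mol of the rule the gap is 1.2 kcal/mol.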